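This case begins with two small molecules whose reacting atoms can be picked out from the drawing alone. On one side stands `O=C[C:7]#[N+:2][S-:8]`. Its C7 carries a formyl group and is drawn with a triple bond to N2; N2 holds the formal positive charge and is bonded to S8, which holds the formal negative charge. On the other side stands `C[C:1](c1cccnc1)=[CH2:3]`. Its C1 carries a methyl group and a pyridine ring, and its double bond runs to C3, a methylene end with no substituent. The step as drawn is `O=C[C:7]#[N+:2][S-:8].C[C:1](c1cccnc1)=[CH2:3]>>C[C@:1]1(c2cccnc2)[C:7](C=O)=[N:2][S:8][CH2:3]1`.

As drawn, from left to right, this step is a 1,3-dipolar cycloaddition of a nitrile sulfide to an alkene.

The product, `C[C@@:1]1(c2cccnc2)[CH2:3][S:8][N:2]=[C:7]1C=O`, contains a five-membered ring and carries no formal charges. Its ring runs from C1 to C7, on to N2 and S8, then through C3 and back to C1. The formyl group stays on C7, while the methyl group and the pyridine ring stay on C1, which now holds four carbon substituents. Two bonds form, C7-C1 and S8-C3. C1-C3 drops to a single bond, and C7-N2 is drawn triple on the left and double on the right. The drawing settles which atoms join; the course of the step along its path is a matter for the calculation.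

In this calculation, unless something else is named, an energy here is an electronic energy at B3LYP-D3(BJ)/def2-SVP in the gas phase, and a barrier is counted from the complex of the two partners. Throughout, the bond orders are of Wiberg's kind, in the IAO basis.

The two contacts to watch on the path are C7-C1 and S8-C3. 4% into the stretch of the path in which the bonds change, the electronic energy at B3LYP-D3(BJ)/def2-SVP in the gas phase stands at 6.5 kcal/mol above the complex of the two partners; C7-C1 is 2.64 Å long (bond order 0.05), S8-C3 is 2.94 Å long (0.07).

Where does the transition state lie? The transition state comes at 34% of the stretch of the path in which the bonds change. Judged by how far the bond changes have come, the transition state is early.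

How high does it stand? The saddle point carries a 10.9 kcal/mol barrier in electronic energy above the complex of the two partners at B3LYP-D3(BJ)/def2-SVP in the gas phase. Beside it stands a 13.7 kcal/mol barrier in electronic energy above the complex of the two partners at ωB97M-V/def2-TZVP//B3LYP-D3(BJ)/def2-SVP in the gas phase.

In how many stages do the bonds change? Along the path the bonds change in one stage.

At what point of the stretch is each new bond half changed? C7-C1 is half changed at 49% of the stretch of the path in which the bonds change, and S8-C3 is half changed at 51% of that stretch.

The atoms to look at once more are C7, C1, S8 and C3. 74% into the stretch of the path in which the bonds change, the electronic energy at B3LYP-D3(BJ)/def2-SVP in the gas phase stands at 7.6 kcal/mol below the complex of the two partners; C7-C1 is 1.75 Å long (bond order 0.79), S8-C3 is 2.41 Å long (0.75). At 74% of that stretch the path is not yet at its end: the energy there lies 29.7 kcal/mol above the minimum at the product end of the path. The step as a whole carries a reaction energy of -37.3 kcal/mol in electronic energy between the minima at the two ends of the path at B3LYP-D3(BJ)/def2-SVP in the gas phase. On the same geometries the more reliable ωB97M-V/def2-TZVP gives this step a reaction energy of -49.1 kcal/mol.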